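The path starts at its reactant end, before any bond has started to change, and the step as drawn is `FC(F)(F)c1cc[c:2]([N+:5]#[C-:8])cc1>>FC(F)(F)c1cc[c:2]([C:8]#[N:5])cc1`. The step drawn here, read from left to right, is a rearrangement of an isocyanide to a nitrile. The reactant, `[C-:8]#[N+:5][c:2]1ccc(C(F)(F)F)cc1`, is a single molecule built on a benzene ring of six carbon atoms. This ring carries two substituents on opposite carbons: the isocyanide group and the trifluoromethyl group. Ring carbon C2 bears the isocyanide group through its nitrogen atom, N5. A triple bond joins N5 to C8, and C8 is the terminal atom of the group, bonded to no other atom. As drawn, N5 carries a formal positive charge and C8 a formal negative charge. At this end of the path, C2 is bonded to nitrogen and C8 has no bond to the ring. The two ring carbons next to C2 each carry a hydrogen atom and no other substituent. The trifluoromethyl group stands on the ring carbon para to C2, and it is the only substituent on the ring besides the reacting group.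

The product, `[N:5]#[C:8][c:2]1ccc(C(F)(F)F)cc1`, is again a single molecule, with the same ring and the same trifluoromethyl group in the same place. Now C2 bears the cyano group through its carbon atom, C8, and N5 is the terminal atom. A triple bond joins C8 to N5 in this structure too, and neither atom carries a formal charge. The pair of formal charges drawn in the reactant is absent from the product.

Two of the drawn bonds change. C2-C8 forms and C2-N5 breaks. C2 is the atom common to both of these bonds, and it is the ring atom at which the whole change takes place. The two-atom unit of C8 and N5 stays in one piece in both drawn structures and ends up attached to the ring through its other end. Reactant and product contain the same atoms, and no partner enters or leaves. The bonds of the trifluoromethyl group and of the remaining ring atoms are drawn alike on both sides.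

A bond's progress is the share made of its change in Wiberg bond order from end to end of the path; the energies, electronic, in the gas phase, at B3LYP-D3(BJ)/def2-SVP, count from the minimum at the reactant end of the path. The barrier comes to 42.5 kcal/mol, the reaction energy to -18.9 kcal/mol. The saddle point has C2-C8 at 1.64 Å (bond order 0.67) and C2-N5 at 1.77 Å (bond order 0.46). 60%: so far, on the mean, the two forming and breaking bonds have come at the saddle point; over 195 steps of the class, computed alike, the median is 61%, and the middle eight tenths run from 53% to 62%: this step lies inside that span. Three classes computed alike, in the order of their median reaction energies, each with that median and with the median of how far the bonds have come at its saddle points: 118 steps of the kind a 1,3-dipolar cycloaddition of a nitrile oxide to an alkyne: -76.2 kcal/mol, 18%; this step's own class, 195 steps: -19.3 kcal/mol, 61%; 67 steps of the kind a [1,7]-sigmatropic hydrogen shift: -3.7 kcal/mol, 49%.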